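`COB(OC)[C:8]1=[CH:3][C@@H:4]2[C:5](C(F)(F)F)=[CH:10][C@H:6]1[C:1](=O)[O:9]2>>O=[C:1]=[O:9].COB(OC)[c:8]1[cH:6][cH:10][c:5](C(F)(F)F)[cH:4][cH:3]1`

`COB(OC)[C:8]1=[CH:3][C@@H:4]2[C:5](C)=[CH:10][C@H:6]1[C:1](=O)[O:9]2>>COB(OC)[c:8]1[cH:6][cH:10][c:5](C)[cH:4][cH:3]1.O=[C:1]=[O:9]`

Taken from left to right as drawn, the one reaction is a retro-Diels-Alder loss of carbon dioxide from the bicyclic adduct of a 2-pyrone and an alkyne and so is the other.

One change separates the two structures: C5 carries a trifluoromethyl group in the trifluoromethyl member and a methyl group in the methyl member. In both members the left-hand side is one bicyclic molecule with C4 and C6 as bridgeheads, joined by three two-atom bridges: C3 and C8 with a double bond between them, C5 and C10 with a double bond between them, and O9 and C1, where O9 sits on C4, C1 sits on C6, and C1 also bears a carbonyl oxygen. C8 carries the boron atom with its two methoxy groups. The right-hand side is two molecules: carbon dioxide, made of C1, O9 and that carbonyl oxygen, and a benzene ring of C8, C6, C10, C5, C4 and C3, with boron on C8.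

Two bonds break: C6-C1 and C4-O9. O9-C1 rises to a double bond. C6-C10, C6-C8, C5-C4 and C4-C3 gain double-bond character as bonds of the benzene ring. C10-C5 and C8-C3, drawn double on the left, become ring bonds of it too.

The changed group sits on C5 on each side. C5 is next to C4, an end of the broken C4-O9 bond, and two bonds from C6 by way of C10. On the right-hand side, C5 stands across the ring from C8.

The same structures, those optimised in the gas phase, are used in both media; right-hand side less left-hand side, taken between the separate, relaxed molecules of the two sides: that is either member's reaction energy; what is compared throughout is the electronic reaction energy at B3LYP-D3(BJ)/def2-SVP; lower means further towards the negative; at 1.0 kcal/mol or less apart, two reaction energies are too close to call.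

Taken in the gas phase, the reaction energy is -44.9 kcal/mol in the trifluoromethyl member's case and -43.1 kcal/mol in the methyl member's; the difference comes to 1.8 kcal/mol, and the lower value belongs to the trifluoromethyl member.

In a conductor-like polarizable continuum model of acetonitrile the reaction energy of the trifluoromethyl member is -42.2 kcal/mol and that of the methyl member -40.6 kcal/mol; the two differ by 1.6 kcal/mol, with the trifluoromethyl member the lower.

The difference, the methyl member's reaction energy less the trifluoromethyl member's, is what a formal exchange would cost or give: the methyl member's reaction forwards together with the trifluoromethyl member's backwards.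

As the medium changes, the trifluoromethyl member's reaction energy shifts by +2.7 kcal/mol, the methyl member's by +2.5 kcal/mol; that takes the difference from +1.8 kcal/mol to +1.6 kcal/mol: a change of 0.2 kcal/mol.

In this class, where 326 pairs of 245 reactions are counted, this change of medium shifts a reaction energy by 3.1 kcal/mol and the difference within a pair by 0.3 kcal/mol, median sizes; in eight pairs out of ten the difference changes by at most 0.5 kcal/mol; of 247 pairs with a lower member in the gas phase, that member is still the lower in the conductor-like model of acetonitrile in 234, the other one in none, and the call is too close in 13; this pair is part of that count.

On a further pair from this class, no correction is applied: the difference in the gas phase is taken over in the conductor-like model of acetonitrile, and eight times out of ten that misses by 0.5 kcal/mol or less; the lower member stays the lower in 234 of 247 pairs that can be ranked; the 0.3 kcal/mol of a difference compares with 3.1 kcal/mol for a reaction energy on its own: at least double; the counts compare one setting with the other and give no verdict on the continuum model.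

This pair: a change of 0.2 kcal/mol in the difference, within the 0.5 kcal/mol that covers eight pairs in ten; and the trifluoromethyl member keeps the lower reaction energy from the gas phase to the conductor-like model of acetonitrile.

How often such an estimate holds was counted on some computed cases of the class; for further cases it may hold less often.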